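Start with what is drawn on and next to the reacting atoms of this reaction: `[CH:7]#[CH:8].FC(F)O[BH:5]OC(F)F>>FC(F)O[B:5](OC(F)F)[CH:7]=[CH2:8]`. As drawn, from left to right, this step is a hydroboration of an alkyne by a free monomeric borane, boron and hydrogen adding to one side over four centres.

What does the borane bring? In `FC(F)O[BH:5]OC(F)F`, B5 has three partners: H5 and two oxygen atoms. Each of those oxygen atoms carries a difluoromethyl group, a carbon with two fluorines and one hydrogen, and you can call each unit a difluoromethoxy group. And the other molecule? `[CH:7]#[CH:8]` is acetylene, the plain two-carbon alkyne: C7 and C8 are joined by a triple bond, and each carries one hydrogen of its own and no other group. Swap the two carbons and you have the same molecule; the labels alone tell you which one takes boron.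

Now turn to the product side, `FC(F)O[B:5](OC(F)F)[CH:7]=[CH2:8]`. What is new there? Two bonds: C7-B5 and C8-H5. What is gone? One bond, B5-H5, with H5 passing from boron to C8. The link between C7 and C8, drawn triple on the left, is drawn double on the right. B5 now carries the two difluoromethoxy groups and an ethenyl group, bound through C7. C7 holds boron and its own hydrogen, and C8 is a methylene end, with its own hydrogen and the former H5.

Each reaction energy is taken between the separate, relaxed molecules of the two sides; electronic energies in the gas phase are used throughout; only the level of the energy changes: the geometries are those of B3LYP-D3(BJ)/def2-SVP. At M06-2X/def2-TZVP this step's reaction energy is -49.7 kcal/mol; at ωB97M-V/def2-TZVP it is -51.3 kcal/mol; the shift is -1.6 kcal/mol. Within the class, over 104 counted steps, shifts run from -2.3 kcal/mol to -1.4 kcal/mol in eight cases of ten, with a median of -1.9 kcal/mol; this step is among those counted and lies inside that span. For a further step in this class, its reaction energy at M06-2X/def2-TZVP less 1.9 kcal/mol stands for the one at ωB97M-V/def2-TZVP, give or take 0.5 kcal/mol, that span's farthest reach from its median; the margin tells how well the one level can stand in for the other in this class, not how accurate either is. This step by the rule: -49.7 kcal/mol less 1.9 kcal/mol comes to -51.6 kcal/mol; the calculation at ωB97M-V/def2-TZVP has -51.3 kcal/mol, a gap of 0.3 kcal/mol, inside the margin.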